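Look at this step with me, and keep your eyes on the ring: `c1ccc([C@@H:4]2[C:8](C3CC3)=[CH:9][CH2:1][N:3]=[N:7]2)cc1>>c1ccc(/[CH:4]=[C:8](/C2CC2)[CH:9]=[CH2:1])cc1.[N:7]#[N:3]`. The forecaster thought at once of the piece that leaves, expecting dinitrogen to be an exceptionally stable fragment.

Before we go on with that thought, read the drawing for yourself. The step drawn here, read from left to right, is a retro-Diels-Alder loss of dinitrogen from a 3,6-dihydropyridazine to a diene. The reactant holds a six-membered ring. What do you see around it? C4 carries the phenyl group, C8 carries the cyclopropyl group, and C1 is a bare methylene end. Two bonds break, C4-N7 and C1-N3. Then look at the rest of the ring: C4-C8 and C9-C1 each rise to a double bond, C8-C9 drops to a single bond, and N3-N7 rises to the triple bond of dinitrogen.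

Now back to the forecaster. The forecaster reasoned that the driving force should be large. It reasoned that the leaving dinitrogen and the new conjugation between diene and phenyl ring should both pay for it. What does a large driving force do to the transition state? The forecaster argued that so exergonic a fragmentation should place it early, with the ring only modestly stretched.

Next question: should the two breaking bonds stretch equally? The forecaster judged that they should not. It reasoned that radical or cationic character growing at C4 would spread into the phenyl ring. It assumed that the cyclopropyl group on C8 would also help the emerging diene end, which is probably mistaken, as C8 is the middle carbon of the allyl unit and takes little of the character growing at C4. The forecaster concluded that C1 would get no such help, which is probably wrong for the cyclopropyl group, as character growing at C1 can spread onto C8. It expected C4-N7 to be clearly longer at the transition state, and it expected C1-N3 to stay closer to its reactant value.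

How high should the barrier be? The forecaster inferred a free-energy barrier from the early, uneven stretching and the help at C4, and it inferred a length for each breaking bond as well. Write those expectations down. The numbers come next.

What does the calculation work with? Energies are given in free energy (low modes after Grimme, 1 atm) at M06-2X/def2-TZVP//B3LYP-D3(BJ)/def2-SVP in the gas phase, unless something else is named, and a barrier is counted from the minimum at the reactant end of the path. How much does the whole step give away? You get a -42.5 kcal/mol reaction energy in free energy (low modes after Grimme, 1 atm) between the minima at the two ends of the path at M06-2X/def2-TZVP//B3LYP-D3(BJ)/def2-SVP in the gas phase. And the climb to the saddle point? The calculation arrives at a barrier in free energy (low modes after Grimme, 1 atm) above the minimum at the reactant end of the path at M06-2X/def2-TZVP//B3LYP-D3(BJ)/def2-SVP in the gas phase that comes to 11.7 kcal/mol. The blind forecast of 27.0 kcal/mol for the barrier in free energy (low modes after Grimme, 1 atm) above the minimum at the reactant end of the path at M06-2X/def2-TZVP//B3LYP-D3(BJ)/def2-SVP in the gas phase was 15.3 kcal/mol too high.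

What shape does that climb take? The path runs in one stage.

Now to the geometry, and take C4-N7 on its own for a moment. The path carries you from C4-N7 at 1.53 Å at the reactant end of the path to C4-N7 at 1.98 Å at the transition state. The forecast of 2.25 Å for C4-N7 was 0.27 Å too long.

Turn to the other breaking bond. Here you go from C1-N3 at 1.49 Å at the reactant end of the path to C1-N3 at 1.74 Å at the transition state. The forecast of 1.95 Å for C1-N3 was 0.21 Å too long. Put the two side by side: C1-N3 at the transition state, 1.74 Å, is shorter than C4-N7, 1.98 Å.

How far have the bonds come by then? Bond orders are Wiberg bond orders in the IAO basis and charges are IAO charges, at B3LYP-D3(BJ)/def2-SVP. For the breaking pair you read C4-N7 with a bond order of 0.49 at the transition state and C1-N3 with a bond order of 0.65. Around them, the optimised structure has C4-C8 with a bond order of 1.23, C9-C1 with a bond order of 1.24 and C8-C9 with a bond order of 1.55. The nitrogen pair comes with N3-N7 with a bond order of 2.36.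

Can you put that as a percentage? C4-N7 has made 47% of its change in bond order, and C1-N3 has made 33% of its change in bond order. The two breaking bonds have made 40% of their change in bond order on average.

That leaves the look of the transition state as a whole. The blind forecast that the transition state would be early holds: this is an early transition state.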